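Before any number, a sceptic asks what is actually drawn: `C[C:7](C)=[N+:8]=[N-:2].Fc1c(F)c(F)c(C[C:9]#[CH:1])c(F)c1F>>C[C:7]1(C)[N:8]=[N:2][C:9](Cc2c(F)c(F)c(F)c(F)c2F)=[CH:1]1`. C7 carries two methyl groups and is bonded to N8, and N8 is bonded to the terminal N2. C1 is the alkyne end that bears hydrogen, while C9 bears a methylene group with a pentafluorophenyl ring on it. Two bonds form, C7-C1 and N2-C9, and the product is a ring of five atoms holding C7, N8, N2, C9 and C1. In that ring C7-N8 drops to a single bond, and C1-C9 drops from a triple to a double bond. As drawn, from left to right, this step is a 1,3-dipolar cycloaddition of a diazo compound to an alkyne.

Two questions stay open. How high is the barrier on the way to that ring? And what exactly does "the barrier" refer to, when one saddle point can be quoted as several numbers? A barrier is a difference, so both of its ends have to be named, along with the conditions. What follows is electronic energy at ωB97M-V/def2-TZVP on geometries from B3LYP-D3(BJ)/def2-SVP in the gas phase, with each barrier counted from the separated molecules, wherever nothing else is named. On those terms this saddle point carries a barrier that comes to 10.5 kcal/mol in electronic energy above the separated molecules at ωB97M-V/def2-TZVP//B3LYP-D3(BJ)/def2-SVP in the gas phase.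

Counted from what, though? Two separated molecules are one possible zero. The partners can also sit in a complex, and that minimum is a second zero, for which the same saddle point carries a barrier that comes to 17.1 kcal/mol in electronic energy above the complex of the two partners at ωB97M-V/def2-TZVP//B3LYP-D3(BJ)/def2-SVP in the gas phase. How far apart do the two zeros lie at the level that produced the geometries? Counted from the complex of the two partners the barrier in electronic energy at B3LYP-D3(BJ)/def2-SVP in the gas phase is 9.7 kcal/mol higher than counted from the separated molecules. The depth of the complex is no sharp number here: in a double-zeta basis close partners borrow each other's basis functions, and that lowers both the complex and the transition state by a few kcal/mol against the separated molecules.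

The next thing to check is the method, with the structures held fixed. What does each level give? Keeping the structures of the saddle point and of the minima on both sides as B3LYP-D3(BJ)/def2-SVP gave them, the barrier in electronic energy above the separated molecules in the gas phase is 7.6 kcal/mol at B3LYP-D3(BJ)/def2-SVP, 9.9 kcal/mol at M06-2X/6-311+G(d,p), 9.1 kcal/mol at PBE0-D3(BJ)/def2-TZVP, 11.3 kcal/mol at ωB97X-D/6-311+G(d,p) and 10.5 kcal/mol at ωB97M-V/def2-TZVP. How large is each step away from the level of the geometries? From B3LYP-D3(BJ)/def2-SVP to M06-2X/6-311+G(d,p)//B3LYP-D3(BJ)/def2-SVP the barrier, counted from the separated molecules, rises by 2.3 kcal/mol; both barriers are in electronic energy in the gas phase. Likewise, from B3LYP-D3(BJ)/def2-SVP to PBE0-D3(BJ)/def2-TZVP//B3LYP-D3(BJ)/def2-SVP the barrier, counted from the separated molecules, rises by 1.5 kcal/mol; both barriers are in electronic energy in the gas phase. And from B3LYP-D3(BJ)/def2-SVP to ωB97X-D/6-311+G(d,p)//B3LYP-D3(BJ)/def2-SVP the barrier, counted from the separated molecules, rises by 3.7 kcal/mol; both barriers are in electronic energy in the gas phase.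

What, then, of the surroundings, once a continuum is placed around the molecules? Going from the gas phase to a conductor-like polarizable continuum model of acetonitrile at B3LYP-D3(BJ)/def2-SVP, in electronic energy, raises the barrier, counted from the separated molecules, by 1.4 kcal/mol. With the second model of that solvent, going from the gas phase to the SMD (solvation model based on density) continuum model of acetonitrile at B3LYP-D3(BJ)/def2-SVP, in electronic energy, moves the barrier, counted from the separated molecules, by 0.7 kcal/mol: the two values count as about the same. The other solvent remains to be checked. Going from the gas phase to a conductor-like polarizable continuum model of toluene at B3LYP-D3(BJ)/def2-SVP, in electronic energy, moves the barrier, counted from the separated molecules, by 0.8 kcal/mol: the two values count as about the same. Likewise, going from the gas phase to the SMD (solvation model based on density) continuum model of toluene at B3LYP-D3(BJ)/def2-SVP, in electronic energy, moves the barrier, counted from the separated molecules, by 0.3 kcal/mol: the two values count as about the same.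

One last question: where does the step lead? The path shows a -48.7 kcal/mol reaction energy in electronic energy between the minima at the two ends of the path at B3LYP-D3(BJ)/def2-SVP in the gas phase. The step has a -55.5 kcal/mol reaction energy in electronic energy between the minima at the two ends of the path at ωB97M-V/def2-TZVP//B3LYP-D3(BJ)/def2-SVP in the gas phase.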